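What could the forecaster see? Only the drawn structures, the bonds that change, and the method and medium to be used. It had no geometry of the saddle point and no energy. The reactants are `O[CH3:9]` and `[H]/N=[CH:8]\[O:4]N`, the products `[H]/N=[CH:8]\[CH2:9]O` and `N[OH:4]`.

What do the drawings themselves say? C9 is the carbon of the first reactant and carries H9 and a hydroxyl group. C8 is the imine carbon of the second reactant and is bonded to O4, which carries an amino group. C9-C8 forms and O4-H9 forms. C9-H9 breaks and C8-O4 breaks. The reacting atoms C9, H9, O4 and C8 make a ring of four atoms at the transition state.

How high did the forecaster think the barrier would be? The forecaster reasoned that an exchange of this kind in a four-membered ring should be intrinsically hard. It reasoned that the hydrogen on the methyl carbon would be reluctant to leave, since such a hydrogen was thought to lack acidity. The forecaster judged the imine carbon to be a weak electrophile, so that the new carbon-carbon bond should form reluctantly. It thought that the hydroxyl group would give the carbon losing its hydrogen only weak support, and that the amino group would make the oxygen a poorer base. A very high barrier was what it expected.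

Where did it place the transition state? The forecaster argued that the bonds traded on the two sides should balance, so that neither side would be strongly preferred. It therefore expected a central transition state.

What of the two breaking bonds? The forecaster reasoned that the oxygen's departure would have to be advanced for the carbon-carbon bond to begin forming, so it expected that bond to be considerably stretched. The bond from carbon to hydrogen should, in the forecaster's view, be moderately elongated.

What does the saddle point look like in the calculation? The calculated geometry has C9-C8 at 2.16 Å and O4-H9 at 1.45 Å and C9-H9 at 1.33 Å and C8-O4 at 2.10 Å at the transition state.

How far has each bond changed there? A word on the measures: the charges are IAO charges and the bond orders are of Wiberg's kind, in the IAO basis, at B3LYP-D3(BJ)/def2-SVP on the data set's geometries. On the two breaking bonds, C8-O4 has made 76% of its change in bond order at the transition state, and C9-H9 has made 56% of its change in bond order. On the two forming bonds, C9-C8 has made 29% of its change in bond order, and O4-H9 has made 24% of its change in bond order. For the four as a group, on average the four forming and breaking bonds stand at 46% of their change in bond order.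

How are the energies counted? Here what follows is electronic energy at B3LYP-D3/TZVP in the gas phase wherever nothing else is named, with each barrier counted from the separate reactants, each as the data set optimised it on its own. The RGD1 data set reports no path followed from this saddle point at a DFT level; it assigned the saddle point to this reaction with a trained classifier; the energies, at B3LYP-D3/TZVP, are the set's own, and the bond orders and charges are ours, at B3LYP-D3(BJ)/def2-SVP on the set's geometries.

How high is the saddle point? The calculation gives a barrier of 71.8 kcal/mol in electronic energy at B3LYP-D3/TZVP in the gas phase (above the separate reactants, each as the data set optimised it on its own).

How do the two sides compare? The calculation gives a reaction energy in electronic energy at B3LYP-D3/TZVP in the gas phase (between the molecules of the two sides, each as the data set optimised it on its own) that comes to -0.8 kcal/mol. For the back reaction it gives a reverse barrier in electronic energy at B3LYP-D3/TZVP in the gas phase (above the separate products, each as the data set optimised it on its own) that comes to 72.6 kcal/mol.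

What became of the forecast, item by item? On the barrier: the blind forecast of 62.0 kcal/mol for the barrier in electronic energy at B3LYP-D3/TZVP in the gas phase (above the separate reactants, each as the data set optimised it on its own) lies 9.8 kcal/mol under the calculated value. On the position of the transition state: the blind forecast that the transition state would be central holds: this is a central transition state. On the bond from carbon to hydrogen: the blind forecast of 1.40 Å for C9-H9 at the transition state is 0.07 Å longer than the calculated value and counts as a hit. On the bond from carbon to oxygen: the forecast of 1.95 Å for C8-O4 is 0.15 Å shorter than the calculated value and counts as a hit. A second calculation, at the more reliable ωB97M-V/def2-TZVP//B3LYP-D3(BJ)/def2-SVP and with each molecule at its lowest located minimum, gives this step a forward barrier of 83.4 kcal/mol.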